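Look at what the reacting atoms carry before anything happens: `COc1ccc(/[N:3]=[CH:4]/[C:8](C)=[N+:7]=[N-:1])cc1>>COc1ccc(-[n:3]2[cH:4][c:8](C)[n:7][n:1]2)cc1`. The step drawn here, read from left to right, is a ring closure of an alpha-diazoimine to a 1,2,3-triazole.

What sits on N3? A phenyl ring, with a methoxy group para to that nitrogen. N3 is the imine nitrogen, and it has a double bond to C4. And C4? It carries one hydrogen and a single bond to C8. C8 bears a methyl group and is the carbon of the diazo unit, drawn with a double bond to N7. N7 carries the formal positive charge. N1, at the open end, carries the formal negative charge, and its one neighbour is N7.

Read along the chain and you have five atoms in a row: N3, C4, C8, N7, N1. Its two ends are N3 and N1. Which bonds change, then? N3-N1 forms, and this new bond joins the two ends of the chain, so a five-membered triazole ring closes. Which bond breaks? None, as drawn. C4-C8, a single bond in the reactant, gains double-bond character. N3-C4 is drawn as a double bond in the reactant and as a ring bond in the product. C8-N7 and N7-N1 are also drawn as double bonds in the reactant and as ring bonds in the product. The methoxyphenyl ring and the methyl group appear in none of these changes. In the product, N3 bears the methoxyphenyl ring and two ring neighbours, C4 keeps its hydrogen, C8 keeps its methyl group, and the formal charges of N7 and N1 are gone.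

Both barriers are electronic energies in the gas phase, counted from the minimum at the reactant end of the path, on geometries from B3LYP-D3(BJ)/def2-SVP. This step's barrier is 6.6 kcal/mol at B3LYP-D3(BJ)/def2-SVP and 8.8 kcal/mol at ωB97M-V/def2-TZVP: it moves by +2.2 kcal/mol. The 31 steps of its class computed alike show +2.3 kcal/mol in the median for that change, eight of ten between +2.1 kcal/mol and +2.3 kcal/mol: this step lies inside that span. In eight of ten or more of these steps the class's median, added to the barrier at B3LYP-D3(BJ)/def2-SVP, gave the barrier at ωB97M-V/def2-TZVP to within 0.2 kcal/mol: on a next step of the class computed alike allow for that much. For this step the sum is 8.9 kcal/mol and the barrier at ωB97M-V/def2-TZVP 8.8 kcal/mol: 0.1 kcal/mol apart, within the allowance; without the median added the miss is 2.2 kcal/mol; this step is itself among the 31 steps counted.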